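What can be said about the barrier of this rearrangement before anything is computed for the molecule itself? The structures come first. The reactant is `[H]/[N:2]=[CH:9]/[C:1](=[O:7])[NH:6]C`, the product `C[NH:6][NH:2][CH:9]=[C:1]=[O:7]`.

Which bonds must change? In the reactant N6 carries a methyl group and is bonded to C1, the carbon that bears O7. C1 is bonded to C9, and C9 is doubly bonded to N2. In the product N6 is attached to N2 and has left C1. Read off the drawings, N6-N2 forms and N6-C1 breaks. The drawings also show that C1-C9 rises to a double bond and that C9-N2 drops to a single bond. The atoms N6, C1, C9 and N2 make up a ring of four at the transition state, and O7 lies outside that ring.

To what set of known reactions does this bond change belong? The class is defined by the bonds that form, break and change their bond order (N6-N2 forms, N6-C1 breaks, and C1-C9 and C1-O7 and C9-N2 change their bond order), by one reactant molecule and by the RGD1 data set, computed anew at B3LYP-D3(BJ)/def2-SVP; nothing else is shared by rule. The numbers of the class are counted over 43 of the reactions of this class from the RGD1 data set that we have computed anew, each with a path of our own that joins its two ends.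

How long are the two bonds at the saddle points of that set? For the forming bond the statistics show a median N6-N2 length of 1.81 Å at the transition states of the class, between a 10th-percentile N6-N2 length of 1.71 Å and a 90th-percentile N6-N2 length of 1.94 Å. For the breaking bond there is a median N6-C1 length of 1.57 Å.

What do these lengths say for the present molecule, and what does its own saddle point show? For the forming bond, the class card's estimate of 1.81 Å for N6-N2 at the transition state, made without this reaction, came out exactly right. For the breaking bond, the class card's estimate of 1.57 Å for N6-C1 at the transition state, made without this reaction, came out 0.02 Å too short. The optimised saddle point has 1.81 Å for N6-N2 and 1.59 Å for N6-C1 at the transition state.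

How far has one bond come against the other? A convention is needed here: by bond order is meant the Wiberg bond order in the IAO basis, at B3LYP-D3(BJ)/def2-SVP. On that scale, at the transition state, N6-C1 is less advanced than N6-N2. As for its place on the path, the transition state is central.

Now the energies, which need a convention of their own: the level is ωB97M-V/def2-TZVP//B3LYP-D3(BJ)/def2-SVP in the gas phase and the energies are given in electronic energy, unless something else is named; a barrier is counted from the minimum at the reactant end of the path.

How high do the barriers of the set lie? The anchor is a median barrier of the class of 86.4 kcal/mol in electronic energy above the minimum at the reactant end of the path.

What does that give for this molecule, and how good is it? Held against the computed value, the class card's estimate of 86.3 kcal/mol for the barrier in electronic energy above the minimum at the reactant end of the path at ωB97M-V/def2-TZVP//B3LYP-D3(BJ)/def2-SVP in the gas phase, made without this reaction, came out 7.4 kcal/mol too low.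

How reliable is such an estimate over the set? The test of leaving members out yields a mean absolute error of 9.7 kcal/mol for the card's own estimate of the barrier in electronic energy (the median of the other members), each member left out in turn. By the same test, for 28% of the members the left-out estimate lies within two kcal/mol of the calculated barrier.

What does the calculation find for the molecule itself? The climb to the saddle point comes out as a barrier of 93.7 kcal/mol in electronic energy above the minimum at the reactant end of the path at ωB97M-V/def2-TZVP//B3LYP-D3(BJ)/def2-SVP in the gas phase. From reactant to product the path ends with a reaction energy of 57.1 kcal/mol in electronic energy between the minima at the two ends of the path at ωB97M-V/def2-TZVP//B3LYP-D3(BJ)/def2-SVP in the gas phase.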